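Let us start with what is drawn on the board. The diene is `Cl[C:3]([CH:8]=[CH2:9])=[CH2:1]`: four carbons in a row, C1, C3, C8, C9, with methylene groups at both ends, C1 and C9. The chlorine sits on C3, an inner carbon of the chain, next to C1. C8 carries only a hydrogen. The partner is `O=C1NC(=O)[CH:2]=[CH:5]1`, a ring of five atoms in which the double bond C5-C2 has a carbonyl group on each side, and the two carbonyl groups are joined through the nitrogen with its hydrogen. The two carbons C2 and C5 carry the same neighbours.

Which bonds must change? C9-C5 forms and C1-C2 forms. C8-C3 rises to a double bond, while C9-C8, C3-C1 and C5-C2 each drop to a single bond. We write the whole thing as `Cl[C:3]([CH:8]=[CH2:9])=[CH2:1].O=C1NC(=O)[CH:2]=[CH:5]1>>O=C1NC(=O)[C@@H:2]2[CH2:1][C:3](Cl)=[CH:8][CH2:9][C@H:5]12`. The reacting atoms form a ring of six atoms at the transition state. The fork lies in the name of the approach alone: one path goes by exo, the other by endo, with the same bonds on both, and both are drawn to `O=C1NC(=O)[C@@H]2CC(Cl)=CC[C@H]12`.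

What would one say from the structures alone? The forecaster reasoned that the endo approach would let the carbonyl groups interact with the inner carbons of the diene. It thought that the exo approach would lack this contact. The forecaster judged that the flat imide ring would add no great cost to the endo approach, and it thought that the chlorine on C3 would leave the choice untouched. The forecaster expected that the endo path would have the lower barrier. The gap should stay small, it reasoned, since the two transition states would otherwise be alike in their bond making.

Before any energy goes on the board we fix our convention: what follows is electronic energy at ωB97M-V/def2-TZVP on geometries from B3LYP-D3(BJ)/def2-SVP in the gas phase wherever nothing else is named, with each barrier counted from the separated molecules. The blind forecast that the endo path would have the lower barrier holds: the barrier in electronic energy above the separated molecules at ωB97M-V/def2-TZVP//B3LYP-D3(BJ)/def2-SVP in the gas phase on the endo path, 13.1 kcal/mol, is lower than that on the exo path, 15.2 kcal/mol. On the size of the separation, the blind forecast of 1.5 kcal/mol for the gap by which the endo path would lie below the other, both barriers taken in electronic energy above the separated molecules at ωB97M-V/def2-TZVP//B3LYP-D3(BJ)/def2-SVP in the gas phase, came out 0.6 kcal/mol too small, which counts as a hit.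

Now we follow each path to its saddle point. We begin with exo, where the optimised structure has lengths of 2.33 Å for C9-C5 and 2.25 Å for C1-C2 at the exo transition state. For endo we find lengths of 2.29 Å for C9-C5 and 2.26 Å for C1-C2 at the endo transition state. To speak of how far the bonds have come we need one more convention: the bond orders are of Wiberg's kind, in the IAO basis, at B3LYP-D3(BJ)/def2-SVP. With that in hand, the transition state is early in both paths. Within the endo structure, C1-C2 and C9-C5 are about equally far along at the endo transition state.

What do the two saddle points share? The two paths are about the same in the C1-C2 distance, the share of its change in bond order that C9-C5 has made and the share of its change in bond order that C1-C2 has made, all at the transition state. What sets them apart in geometry is the other new bond: C9-C5 at the endo transition state, 2.29 Å, is shorter than that bond at the exo transition state, 2.33 Å.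

Next we look at the product side of each path, where the reaction energy in electronic energy between the separate, relaxed molecules of the two sides at ωB97M-V/def2-TZVP//B3LYP-D3(BJ)/def2-SVP in the gas phase on the exo path, -48.7 kcal/mol, is higher than that on the endo path, -50.5 kcal/mol.

We also check the barriers at the level of the geometries themselves, and there the barrier in electronic energy above the separated molecules at B3LYP-D3(BJ)/def2-SVP in the gas phase on the endo path, 6.3 kcal/mol, is lower than that on the exo path, 8.9 kcal/mol.

That leaves the verdict from the common zero. In the calculation the barrier in electronic energy above the separated molecules at ωB97M-V/def2-TZVP//B3LYP-D3(BJ)/def2-SVP in the gas phase of the exo path lies 2.1 kcal/mol above that of the endo path, and the endo path is favoured over the exo path, of the paths computed.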